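Take the structures as drawn, and ask what sits on or next to the reacting atoms: `CCC[C:3](=[CH2:2])[C:7](C(=O)OC)=[N+:9]=[N-:5]>>CCC[C:3]1=[C:7](C(=O)OC)[N:9]=[N:5][CH2:2]1`. The step drawn here, read from left to right, is a 1,5-electrocyclisation of a vinyldiazo compound to a 3H-pyrazole.

Where do you start? At the carbon end of the reactant. C2 is a bare methylene end: it bears two hydrogens and its double bond to C3, and nothing else. C3 carries a propyl chain and is joined to C7 by a single bond. And C7? It holds a methyl ester group and the diazo group, so it bears no hydrogen at all. The diazo group continues from C7 through N9 to N5, with a formal plus charge on N9 and a formal minus charge on N5. N5 is the terminal atom, with nothing further attached to it.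

So what do you have? A run of five bonded atoms: C2, C3, C7, N9, N5. Its two ends are a methylene carbon and a terminal nitrogen. What has to change for those ends to meet? C2-N5 forms, and it is the one new bond in the drawing. C2-C3 and C7-N9 drop to single bonds, and C3-C7 rises to a double bond.

What do you get? A five-membered ring of three carbons and two nitrogens, holding a nitrogen-nitrogen double bond and a carbon-carbon double bond, with no formal charges left. C2 is now a ring methylene bonded to N5, while C3 keeps its propyl chain and C7 its ester group. Nothing leaves the molecule: reactant and product are isomers.

Geometries from B3LYP-D3(BJ)/def2-SVP; on them electronic energies in the gas phase, barriers from the reactant at its lowest located minimum. 31.0 kcal/mol at M06-2X/def2-TZVP, 27.5 kcal/mol at ωB97M-V/def2-TZVP: this step's barrier moves by -3.5 kcal/mol between the two. Of its class 54 steps are computed alike: for them that move has a median of -3.4 kcal/mol, and eight of ten lie between -3.8 kcal/mol and -3.0 kcal/mol: this step lies inside that span. Add the class's median to a barrier at M06-2X/def2-TZVP: in eight of ten or more of these steps the sum lay within 0.4 kcal/mol of the barrier at ωB97M-V/def2-TZVP; on a next step of the class allow for as much. For this step the sum is 27.6 kcal/mol and the barrier at ωB97M-V/def2-TZVP 27.5 kcal/mol: 0.1 kcal/mol apart, within the allowance; taken as it is, the barrier at M06-2X/def2-TZVP misses that at ωB97M-V/def2-TZVP by 3.5 kcal/mol; this step is itself among the 54 steps counted.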